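Which bonds change in `[CH3:9][OH:4].C/[N:1]=[CH:5]/C1CC1>>[CH2:9]=[O:4].C[NH:1][CH2:5]C1CC1`, and how high is the barrier of this step? On the left stand methanol, `[CH3:9][OH:4]`, and the imine `C/[N:1]=[CH:5]/C1CC1`. In methanol, C9 carries three hydrogens, H9 among them, and a single bond to O4, and O4 carries H4 as its one hydrogen. In the imine, N1 carries a methyl group and a double bond to C5, and C5 carries one hydrogen and a cyclopropyl group, a three-membered carbon ring joined to C5 by a single bond. Neither molecule has a formal charge. The step drawn here, read from left to right, is an uncatalysed transfer of two hydrogens from an alcohol to an imine. The two hydrogens in question are H9 and H4. H9 is bonded to the carbon C9 on the left and to the carbon C5 on the right: H9-C9 breaks and H9-C5 forms. H4 is bonded to the oxygen O4 on the left and to the nitrogen N1 on the right: O4-H4 breaks and H4-N1 forms. The two atoms that bear these hydrogens on the left, C9 and O4, are bonded to each other, and the two atoms that bear them on the right, C5 and N1, are bonded to each other. Between those pairs the bond order changes: C9-O4 rises to a double bond and C5-N1 drops to a single bond. Neither C9 nor O4 has a bond to C5 or N1 on either side, so the two heavy-atom frameworks stay separate. The methyl group on N1 and the cyclopropyl group on C5 are drawn unchanged on both sides. The products are formaldehyde, `[CH2:9]=[O:4]`, with two hydrogens on C9 and none on O4, and the secondary amine `C[NH:1][CH2:5]C1CC1`, with two hydrogens on C5 and one on N1. In this class two molecules meet at the saddle point; level, geometries and harmonic frequencies: B3LYP-D3(BJ)/def2-SVP; ideal gases, 298.15 K, 1 atm each; barriers count from the separated molecules. Added here are the changes in zero-point energy and thermal enthalpy and the entropy term, which is minus the temperature times the change in entropy. In electronic energy 21.0 kcal/mol, in free energy 31.3 kcal/mol: this reaction's correction comes to +10.3 kcal/mol. The entropy term alone comes to +12.6 kcal/mol: at the saddle point two molecules move as one unit, and free motion has turned into vibration. Over 76 counted reactions of the class: a median of +10.6 kcal/mol, +10.0 kcal/mol to +12.3 kcal/mol for four in five; here it lies inside that range. What to try on a further reaction of the class: add 10.6 kcal/mol, allow a margin of 1.7 kcal/mol; at least four cases in five stayed inside that. This reaction's own sum, 31.6 kcal/mol, misses the computed 31.3 kcal/mol by 0.3 kcal/mol: inside the margin.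

How often such an estimate holds was counted on some computed cases of the class; for further cases it may hold less often.

On the same geometries the more reliable ωB97M-V/def2-TZVP gives this step an electronic barrier of 31.2 kcal/mol.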